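The question is what barrier a step has in each of two kinds of calculation on one set of geometries, and where that step stands among the steps of its class. In the reaction `[N-:5]=[N+:9]=[O:7].C[Si](C)(C)CC[C:3]#[CH:8]>>C[Si](C)(C)CC[c:3]1[o:7][n:9][n:5][cH:8]1`, the terminal alkyne carbon C8 carries one hydrogen, and its neighbour C3 carries a chain of two methylene groups that ends in a trimethylsilyl group. The step drawn here, read from left to right, is a 1,3-dipolar cycloaddition of nitrous oxide to an alkyne. The dipole `[N-:5]=[N+:9]=[O:7]` is a chain of three atoms, with the negative formal charge on the end atom N5, the positive formal charge on the central atom N9, and the end atom O7 uncharged as drawn. The alkyne `C[Si](C)(C)CC[C:3]#[CH:8]` has its triple bond between C3 and C8. Two bonds form, O7-C3 and N5-C8. Drawn with localised bonds, O7-N9 drops to a single bond and C3-C8 drops to a double bond. The product `C[Si](C)(C)CC[c:3]1[cH:8][n:5][n:9][o:7]1` has a new ring of five atoms, in which C3 now bears O7 and the chain, C8 bears N5 and its hydrogen, and the formal charges are gone. On geometries from B3LYP-D3(BJ)/def2-SVP throughout: electronic energies in the gas phase, with barriers from the separated molecules. The barrier of this step: 25.8 kcal/mol at B3LYP/def2-SVP; 22.0 kcal/mol at B3LYP-D3(BJ)/def2-SVP; the move, -3.8 kcal/mol. The moves of 119 steps computed alike in its class have the median -4.4 kcal/mol; the middle eight tenths reach from -5.2 kcal/mol to -3.9 kcal/mol: this step lies over the upper end of that span. An estimate for a next step of the class computed alike: its barrier at B3LYP/def2-SVP and the class's median on top, 0.8 kcal/mol either way, for the barrier at B3LYP-D3(BJ)/def2-SVP; eight of ten or more of the counted steps bear that out. With nothing added this step's barriers at B3LYP/def2-SVP and at B3LYP-D3(BJ)/def2-SVP lie 3.8 kcal/mol apart; the class's median added gives a sum of 21.4 kcal/mol, 0.6 kcal/mol away: within the allowance; that allowance is the span's longer side from the median: a step can lie beyond the end nearer the median and within the allowance. This step is itself among the 119 steps counted.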